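How high is the barrier for this step, and how does the number depend on the level of theory?

Begin with the bonds that have to be made and broken, and read them off the reaction as drawn: `CC(=O)/[CH:1]=[CH:9]/[CH:8]=[CH2:2].c1coc([CH:3]=[O:5])n1>>CC(=O)[C@H:1]1[CH:9]=[CH:8][CH2:2][C@H:3](c2ncco2)[O:5]1`. Two new bonds form, C2-C3 and C1-O5, and none of the drawn bonds breaks outright. C3-O5 drops to a single bond, C2-C8 drops to a single bond, C9-C1 drops to a single bond, and C8-C9 rises to a double bond. C2 is the methylene end of the chain, C1 is the carbon that carries the carbonyl group, and C3 is the aldehyde carbon that carries the five-membered ring. C1, C9, C8, C2, C3 and O5 make up the six-membered ring of the product.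

As drawn, from left to right, this step is a hetero-Diels-Alder reaction of a diene with a heterodienophile.

The saddle point was optimised at B3LYP-D3(BJ)/def2-SVP in gas phase, along with the minima on both sides. At that saddle point the reacting atoms form a ring of six atoms, and its shape is exo, with the acetyl carbonyl group s-cis to the reacting double bond beside it. Every other level is a single point on those geometries. How high is the barrier at the level of the geometry? And what do the other levels give on these structures?

For the energies, unless something else is named, barriers are counted from the separated molecules and given in electronic energy, in the gas phase, at B3LYP-D3(BJ)/def2-SVP. The calculation gives this step a barrier that comes to 19.2 kcal/mol in electronic energy above the separated molecules at B3LYP-D3(BJ)/def2-SVP in the gas phase. One single point yields a barrier that comes to 28.4 kcal/mol in electronic energy above the separated molecules at B3LYP/6-31G(d)//B3LYP-D3(BJ)/def2-SVP in the gas phase. The other single point yields a barrier that comes to 24.3 kcal/mol in electronic energy above the separated molecules at M06-2X/def2-TZVP//B3LYP-D3(BJ)/def2-SVP in the gas phase.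

Now the product side of the step. The geometry's own level gives a reaction energy of -22.6 kcal/mol in electronic energy between the separate, relaxed molecules of the two sides at B3LYP-D3(BJ)/def2-SVP in the gas phase. The first single point comes out at a reaction energy of -13.1 kcal/mol in electronic energy between the separate, relaxed molecules of the two sides at B3LYP/6-31G(d)//B3LYP-D3(BJ)/def2-SVP in the gas phase. The second single point comes out at a reaction energy of -25.7 kcal/mol in electronic energy between the separate, relaxed molecules of the two sides at M06-2X/def2-TZVP//B3LYP-D3(BJ)/def2-SVP in the gas phase.

Finally, how large is the shift in the barrier at each of these levels? Taking them in the same order, going from B3LYP-D3(BJ)/def2-SVP to B3LYP/6-31G(d)//B3LYP-D3(BJ)/def2-SVP, in electronic energy in the gas phase, raises the barrier, counted from the separated molecules, by 9.2 kcal/mol. For the remaining level, going from B3LYP-D3(BJ)/def2-SVP to M06-2X/def2-TZVP//B3LYP-D3(BJ)/def2-SVP, in electronic energy in the gas phase, raises the barrier, counted from the separated molecules, by 5.1 kcal/mol.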